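`N[CH:2]([NH2:4])[CH2:8][CH:6]=O`

Four reacting atoms, C2, N4, C6 and C8, form the ring at the saddle point of the step `N[CH:2]([NH2:4])[CH2:8][CH:6]=O>>N[CH:2]=[CH2:8].O=[CH:6][NH2:4]`. What can be read from the structures before any energy is asked for? In `N[CH:2]([NH2:4])[CH2:8][CH:6]=O`, C2 carries two amino groups, and C8 links C2 to the aldehyde carbon C6. The product side has two molecules, `[CH2:8]=[CH:2]N` and `[NH2:4][CH:6]=O`. The nitrogen N4 stands on C2 at the start and on C6 at the end. The new bond is N4-C6, while C8-C6 breaks and C2-N4 breaks. C2-C8 rises to a double bond.

That is the bookkeeping, and it carries no energy. A sceptic wants to know where the structures behind any energy come from. The saddle point and the minima on both sides were optimised at B3LYP-D3(BJ)/def2-SVP, and every other level here is a single point on those structures. Three questions stay open. How high is the barrier at the level of the optimisation? What does the dispersion term contribute? How far does the number differ at the other levels?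

An energy now has to be defined before it is quoted: the level is B3LYP-D3(BJ)/def2-SVP in the gas phase and the energies are given in electronic energy, unless something else is named; a barrier is counted from the minimum at the reactant end of the path. The calculation starts from a barrier in electronic energy above the minimum at the reactant end of the path at B3LYP-D3(BJ)/def2-SVP in the gas phase that comes to 43.7 kcal/mol. For the reaction as a whole, the two ends of the path are separated by a -6.2 kcal/mol reaction energy in electronic energy between the minima at the two ends of the path at B3LYP-D3(BJ)/def2-SVP in the gas phase.

What part of that barrier belongs to the dispersion term? At B3LYP-D3(BJ)/def2-SVP, in electronic energy, the D3(BJ) dispersion term moves the barrier, counted from the minimum at the reactant end of the path, by 0.2 kcal/mol, which counts as about the same. Leaving the term out, the calculation arrives at a barrier in electronic energy above the minimum at the reactant end of the path at B3LYP/def2-SVP//B3LYP-D3(BJ)/def2-SVP in the gas phase that comes to 44.0 kcal/mol. The reaction itself then comes out with a -8.3 kcal/mol reaction energy in electronic energy between the minima at the two ends of the path at B3LYP/def2-SVP//B3LYP-D3(BJ)/def2-SVP in the gas phase.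

One level remains to be examined, again a single point on the structures already found. What barrier does it give, and how large is the shift? This single point yields a barrier in electronic energy above the minimum at the reactant end of the path at ωB97M-V/def2-TZVP//B3LYP-D3(BJ)/def2-SVP in the gas phase that comes to 47.9 kcal/mol. As for the shift, in electronic energy in the gas phase, the change from B3LYP-D3(BJ)/def2-SVP to ωB97M-V/def2-TZVP//B3LYP-D3(BJ)/def2-SVP raises the barrier, counted from the minimum at the reactant end of the path, by 4.2 kcal/mol. The last open number belongs to the reaction, and here the calculation ends with a -2.6 kcal/mol reaction energy in electronic energy between the minima at the two ends of the path at ωB97M-V/def2-TZVP//B3LYP-D3(BJ)/def2-SVP in the gas phase.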